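`O=C[N:7]([CH:1]=[O:3])[CH3:4]`

C4-O3 to be made and C4-N7 to be broken in `O=C[N:7]([CH:1]=[O:3])[CH3:4]>>O=C/[N:7]=[CH:1]/[O:3][CH3:4]`: what barrier does this step carry in each of two calculations on one set of geometries, where does it stand among the steps of its class, and what is to be allowed for on a next step of that class?

In this step, as in every member of its class, a carbon-oxygen bond forms, a carbon-nitrogen bond breaks, a carbon-nitrogen single bond becomes a double bond and a carbon-oxygen double bond becomes a single bond; the members are steps that start from one molecule, all from two public data sets and recomputed here. Membership goes by the changing bonds and by which of them share an atom, not by what else the molecule bears; the largest member has 10 non-hydrogen atoms.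

The reactant is an imide with N7 at its centre. N7 bears three carbons: the methyl carbon C4, the formyl carbon C1 and the carbon of another formyl group. C1 carries one hydrogen and is double-bonded to O3. In the reactant C4 and O3 stand apart, with N7 and C1 between them, so the methyl group has to reach across two atoms to arrive at its new partner. C4-N7 breaks and C4-O3 forms, which passes the methyl group from the nitrogen to the oxygen of the neighbouring formyl group. N7-C1 rises to a double bond and C1-O3 drops to a single bond. At the saddle point C4, N7, C1 and O3 make up a ring of four atoms. What is new in the product is a methoxy group on C1 and an imine nitrogen, N7, that bears two carbons, C1 and the formyl carbon.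

The geometries come from B3LYP-D3(BJ)/def2-SVP; the barriers, electronic energies in the gas phase, count from the minimum at the reactant end of the path. This step's barrier reads 75.1 kcal/mol at B3LYP/def2-SVP and 75.2 kcal/mol at B3LYP-D3(BJ)/def2-SVP, a move by +0.1 kcal/mol. Among the 122 steps of its class computed alike the median move is +0.3 kcal/mol; between -0.5 kcal/mol and +1.0 kcal/mol lie eight of ten: this step lies inside that span. A small median move, +0.3 kcal/mol: the allowance is what to mind; take the barrier at B3LYP/def2-SVP of a next step computed alike and add the median of its class; the barrier at B3LYP-D3(BJ)/def2-SVP should lie within 0.8 kcal/mol of that: the sum lay that near in eight of ten or more of the steps counted. If nothing is added, this step's barrier at B3LYP/def2-SVP is 0.1 kcal/mol off the one at B3LYP-D3(BJ)/def2-SVP; with the median added the sum reads 75.4 kcal/mol and misses by 0.2 kcal/mol: within the allowance; for this one step adding the median widens the miss. This step belongs to the 122 steps counted.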